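`C[CH:5]([CH3:7])[N+:6](C)(C)[CH-:1]C#N`

Around the positively charged nitrogen N6 of the reactant `C[CH:5]([CH3:7])[N+:6](C)(C)[CH-:1]C#N` stand two methyl groups, the carbon C5 and the negatively charged carbon C1. C1 bears one hydrogen and a cyano group; C5 bears one hydrogen, a methyl group and the methyl carbon C7, which carries H7. The reaction as drawn is `C[CH:5]([CH3:7])[N+:6](C)(C)[CH-:1]C#N>>C[CH:5]=[CH2:7].C[N:6](C)[CH2:1]C#N`. The step drawn here, read from left to right, is an alpha',beta elimination of a free ammonium ylide over five centres, the ylide carbon taking the beta hydrogen, giving an alkene and a tertiary amine. The bond H7-C7 breaks, H7-C1 forms, and C5-N6 breaks. C7-C5 rises to a double bond: the alkene `[CH2:7]=[CH:5]C` has a methyl group on C5 and a methylene end at C7. In the amine `C[N:6](C)[CH2:1]C#N`, N6 is neutral and bears two methyl groups and C1; C1 is neutral and bears the former H7, one further hydrogen and the cyano group. Barriers from the reactant at its lowest located minimum, in electronic energy, in the gas phase, on geometries optimised at B3LYP-D3(BJ)/def2-SVP. The barrier of this step: 11.3 kcal/mol at B3LYP/def2-SVP; 12.7 kcal/mol at B3LYP-D3(BJ)/def2-SVP; the move, +1.4 kcal/mol. The moves of 35 steps computed alike in its class have the median 0.0 kcal/mol; eight of ten of those steps lie between -0.2 kcal/mol and +0.6 kcal/mol: this step lies over the upper end of that span. At 0.0 kcal/mol the class's median move adds little, so the allowance matters most; what carries over to a next step computed alike is the barrier at B3LYP/def2-SVP plus the class's median, with an allowance of 0.6 kcal/mol, as an estimate of the barrier at B3LYP-D3(BJ)/def2-SVP: it held in eight of ten or more of these steps. With nothing added this step's barriers at B3LYP/def2-SVP and at B3LYP-D3(BJ)/def2-SVP lie 1.4 kcal/mol apart; the sum with the median is 11.3 kcal/mol, 1.4 kcal/mol the distance left: outside the allowance. This step is itself among the 35 steps counted. B3LYP-D3(BJ)/def2-SVP puts this step's barrier too low: on the same geometries ωB97M-V/def2-TZVP gives 24.5 kcal/mol.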